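What does the transition state look like in `Clc1ccc(/[CH:5]=[S+:2]/[O-:1])cc1.C[C:6]#[C:3]CO>>C[C:6]1=[C:3](CO)[C@@H:5](c2ccc(Cl)cc2)[S:2][O:1]1`, and how much does it cost to reach it?

On first sight of the structures, the forecaster judged that the two ends of the dipole would differ strongly. The carbon end C5 should be the softer one, since the chlorophenyl group would delocalize charge onto it. The forecaster reasoned that its bond to C3 should be the more advanced of the two. The harder oxygen end O1 should trail, with its bond to C6 noticeably longer. The forecaster argued that the forming ring would have to bend a linear carbon of the alkyne, and that the dipole would be moderately stabilized. Two sigma bonds would replace two pi bonds, so the step should release energy. The forecaster concluded that the transition state should sit in a central position along the path. The forecaster inferred a figure for the barrier and a figure for each forming length from these points.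

Now for the drawing itself. The step drawn here, read from left to right, is a 1,3-dipolar cycloaddition of a sulfine (a thiocarbonyl oxide) to an alkyne. Partner A is `[O-:1]/[S+:2]=[CH:5]/c1ccc(Cl)cc1`, which bears O1, S2 and C5, and partner B is `C[C:6]#[C:3]CO`, which bears C3 and C6. In partner A, C5 carries the chlorophenyl group and is double-bonded to S2, and S2 holds O1. In partner B, C3 carries the hydroxymethyl group, C6 carries the methyl group, and the two are joined by a triple bond. Reading from left to right, C5-C3 forms and O1-C6 forms. C5-S2 drops to a single bond, and C3-C6 drops to a double bond. The product is a five-membered ring.

How does the path run from one side to the other? The path runs in one stage. Take the new carbon-carbon bond to begin with. The optimised structure has C5-C3 at 2.21 Å at the transition state. The forecast of 2.25 Å for C5-C3 came out 0.04 Å too long, which counts as a hit. Now look at the bond from the oxygen end. Here the calculation has O1-C6 at 2.18 Å. The forecast of 2.40 Å for O1-C6 came out 0.22 Å too long. For scale, the path ends with C5-C3 at 1.52 Å at the product end of the path and O1-C6 at 1.36 Å.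

One convention is needed next: the charges are IAO charges and the bond orders are of Wiberg's kind, in the IAO basis, at B3LYP-D3(BJ)/def2-SVP. How far have the bonds come? The two new contacts carry a C5-C3 bond order of 0.33 at the transition state and an O1-C6 bond order of 0.27. C5-C3 stands at 33% of its change in bond order, and O1-C6 stands at 26% of its change in bond order. On average the two forming bonds stand at 30% of their change in bond order. The blind forecast that the transition state would be central does not hold: the saddle point is early.

A second convention comes ahead of any energy: the level is ωB97M-V/def2-TZVP//B3LYP-D3(BJ)/def2-SVP in the gas phase and the energies are given in electronic energy with zero-point energy, unless something else is named; a barrier is counted from the separated molecules. Which way does charge move as the two molecules approach? The frontier orbitals come first: the gap from the HOMO of partner A to the LUMO of partner B at B3LYP-D3(BJ)/def2-SVP, 7.0 eV, is larger than the gap from the HOMO of partner B to the LUMO of partner A at B3LYP-D3(BJ)/def2-SVP, 4.2 eV. Partner B has given up 0.07 e of charge at the transition state, and partner A has taken up 0.07 e of charge at the transition state.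

How high is the climb, then? Splitting it into distortion and interaction is a good way in. The 10.4 kcal/mol of electronic energy to distort partner A, the 11.0 kcal/mol of electronic energy to distort partner B and the electronic interaction energy of -13.1 kcal/mol between them add up to the barrier of 8.3 kcal/mol in electronic energy above the separated molecules at B3LYP-D3(BJ)/def2-SVP in the gas phase. The same structures were also scored with other methods. On the geometries optimised at B3LYP-D3(BJ)/def2-SVP, the saddle point's and those of the minima on both sides, the barrier in electronic energy with zero-point energy above the separated molecules in the gas phase comes to 9.6 kcal/mol at B3LYP-D3(BJ)/def2-SVP, 9.3 kcal/mol at B3LYP-D3(BJ)/6-31G(d), 14.0 kcal/mol at M06-2X/6-311+G(d,p), 21.7 kcal/mol at ωB97X-D/def2-TZVP and 18.9 kcal/mol at ωB97M-V/def2-TZVP. The blind forecast of 20.0 kcal/mol for the barrier in electronic energy with zero-point energy above the separated molecules at ωB97M-V/def2-TZVP//B3LYP-D3(BJ)/def2-SVP in the gas phase came out 1.1 kcal/mol too high, which counts as a hit.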